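`C/[C:6](O)=[C:9](/C)[CH:1](O)[OH:2]`

C6-O2 has to form and C1-O2 has to break in the step `C/[C:6](O)=[C:9](/C)[CH:1](O)[OH:2]>>C[C:6](O)([OH:2])/[C:9](C)=[CH:1]/O`. The steps classed with this one are steps that start from one molecule, taken from two public data sets and computed anew; they share one pattern of bonds with it: a carbon-oxygen bond forms, a carbon-oxygen bond breaks, a carbon-carbon single bond becomes a double bond and a carbon-carbon double bond becomes a single bond. The class takes in which changing bonds share an atom and leaves out all else in a structure; in size the members go up to 10 non-hydrogen atoms. The reactant `C/[C:6](O)=[C:9](/C)[CH:1](O)[OH:2]` is a neutral open chain with five carbons and three oxygens. Its backbone runs from C6 through C9 to C1, with a double bond between C6 and C9 and a single bond between C9 and C1. C6 bears a methyl group and a hydroxyl group, and it is an enol carbon. C9 bears a methyl group. C1 bears one hydrogen and two hydroxyl groups, and O2 is the oxygen of one of these two. The hydroxyl group on O2 is the group that changes place: it leaves C1 and lands on C6, the other end of the three-carbon backbone. C6-C9 drops to a single bond and C1-C9 rises to a double bond. At the saddle point the reacting atoms C6, C9, C1 and O2 form a ring of four atoms. The product `C/[C:9](=[CH:1]\O)[C:6](C)(O)[OH:2]`, an isomer of the reactant, has C6 as a saturated carbon bearing two hydroxyl groups and a methyl group, and C1 as an enol carbon bearing one hydroxyl group and one hydrogen. The geometries come from B3LYP-D3(BJ)/def2-SVP; the barriers, electronic energies in the gas phase, count from the minimum at the reactant end of the path. This step's barrier reads 61.0 kcal/mol at M06-2X/def2-TZVP and 56.7 kcal/mol at ωB97M-V/def2-TZVP, a move by -4.3 kcal/mol. Among the 302 steps of its class computed alike the median move is -3.6 kcal/mol; between -4.7 kcal/mol and -2.9 kcal/mol lie eight of ten: this step lies inside that span. For a next step of this class computed alike, add the class's median to its barrier at M06-2X/def2-TZVP and allow 1.1 kcal/mol either way for the barrier at ωB97M-V/def2-TZVP: it held in eight of ten or more of these steps. If nothing is added, this step's barrier at M06-2X/def2-TZVP is 4.3 kcal/mol off the one at ωB97M-V/def2-TZVP; with the median added the sum reads 57.4 kcal/mol and misses by 0.7 kcal/mol: within the allowance. This step is itself among the 302 steps counted.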